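Bonds to make and break, read off `C[C:6](C)(C)[CH:1]=O.O=[C:2]=[CH2:8]>>C[C:6](C)(C)[C:2](=O)[CH2:8][CH:1]=O`: C6-C2 and C8-C1 are new, C6-C1 is lost. The steps of its class are taken from two public data sets and computed anew: those in which the same pattern of bonds between the same elements forms, breaks and changes in order. The aldehyde partner is pivalaldehyde. C1 is its aldehyde carbon, with a double bond to oxygen and one hydrogen on it. C6 is the quaternary carbon of the tert-butyl group, with three methyl groups on it and C1 as its fourth neighbour. The other partner is ketene. C2 is its central carbon, with one double bond to oxygen and one to C8, and C8 is the methylene end, with two hydrogens. Neither reactant contains a ring. All four reacting atoms are carbon: C6 and C1 come from the aldehyde, C2 and C8 from ketene. C6-C1 breaks, and this is a single bond between the quaternary carbon and the aldehyde carbon. C8-C2 drops to a single bond. The carbon-oxygen double bonds at C1 and C2 stand as drawn on both sides of the arrow, and the methyl groups on C6 and the hydrogens on C1 and C8 stay on their atoms. At the saddle point the reacting atoms C6, C2, C8 and C1 form a ring of four atoms. New in the product, a beta-keto aldehyde: the tert-butyl group stands on C2, now a ketone carbon, and the methylene carbon C8 bears the aldehyde carbon C1. The geometries come from B3LYP-D3(BJ)/def2-SVP; the barriers, electronic energies in the gas phase, count from the separated molecules. At M06-2X/def2-TZVP this step's barrier is 66.9 kcal/mol, at ωB97M-V/def2-TZVP 67.3 kcal/mol: a move by +0.4 kcal/mol. Its class, 189 steps computed alike, has a median of +0.1 kcal/mol for that change, with eight of ten from -1.0 kcal/mol to +1.5 kcal/mol: this step lies inside that span. Between M06-2X/def2-TZVP and ωB97M-V/def2-TZVP the class's median move is small, +0.1 kcal/mol: on a next step of this class computed alike it is the allowance that counts: 1.4 kcal/mol around the barrier at M06-2X/def2-TZVP with the median added, as in eight of ten or more of these steps. This step's own sum, 67.0 kcal/mol, misses its barrier at ωB97M-V/def2-TZVP by 0.3 kcal/mol: within the allowance; without the median added the miss is 0.4 kcal/mol; this step is one of the 189 steps counted.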